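In `C[S@:3]([CH2:8][C:9](c1cccc(C#N)c1)=[CH2:5])=[O:2]>>C[S:3][O:2][CH2:5][C:9](c1cccc(C#N)c1)=[CH2:8]` you have one bond to make, C5-O2, and one to break, C8-S3. The step drawn here, read from left to right, is a [2,3]-sigmatropic rearrangement of an allylic sulfoxide or selenoxide (the Mislow-Evans type). What do you have on the left? The reactant has S3 at its centre, and S3 bears three groups as drawn: a methyl group, the oxygen O2 on a double bond, and the methylene carbon C8. The configuration at S3 is drawn as a defined one. From C8 you walk to C9, the inner carbon of the alkene. What does C9 bear? It holds C8, an aryl ring, and a double bond to the methylene end C5, which carries two hydrogens. The aryl ring is a benzene ring of six carbons with a cyano group meta to C9, and neither the ring nor the cyano group is among the atoms whose bonds change. The methyl group on S3 stays in place too. Which atoms take part, then? There are five: S3, O2, C5, C9 and C8. At the saddle point these reacting atoms form a ring of five atoms. Three further bonds change their order as drawn. S3-O2 drops to a single bond. C5-C9 drops to a single bond. C9-C8 rises to a double bond. What do you get on the right? A sulfenate ester: the new C5-O2 bond ties the oxygen to the allyl unit, S3 is left with the methyl group and O2, and C8 is now the methylene end of the alkene. The product as drawn has no stereo mark at S3. Electronic energies in the gas phase, barriers from the reactant at its lowest located minimum; both levels on geometries from B3LYP-D3(BJ)/def2-SVP. This step's barrier is 12.4 kcal/mol at B3LYP/def2-SVP and 11.8 kcal/mol at B3LYP-D3(BJ)/def2-SVP: it moves by -0.6 kcal/mol. Its class, 99 steps computed alike, has a median of -0.8 kcal/mol for that change, with eight of ten from -1.5 kcal/mol to +0.1 kcal/mol: this step lies inside that span. For a next step of this class computed alike: add the class's median to the barrier at B3LYP/def2-SVP and allow for 0.9 kcal/mol: in eight of ten or more of these steps the sum lay that near the barrier at B3LYP-D3(BJ)/def2-SVP. For this step the sum is 11.6 kcal/mol and the barrier at B3LYP-D3(BJ)/def2-SVP 11.8 kcal/mol: 0.2 kcal/mol apart, within the allowance; with nothing added the two barriers lie 0.6 kcal/mol apart; this step is itself among the 99 steps counted. B3LYP-D3(BJ)/def2-SVP puts this step's barrier too low: on the same geometries ωB97M-V/def2-TZVP gives 24.3 kcal/mol.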